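In `C[C:8]1=[CH:11][CH2:9][C:2](c2ccoc2)=[CH:7][CH2:3]1>>C[c:8]1[cH:11][cH:9][c:2](-c2ccoc2)[cH:7][cH:3]1.[H][H]`, a methyl group sits on C8 and a furan ring on C2, and each of these two carbons stands next to a methylene carbon: C3 beside C8, C9 beside C2. The step drawn here, read from left to right, is a loss of dihydrogen from a cyclohexa-1,4-diene to an arene.

The six-membered ring of the diene `C[C:8]1=[CH:11][CH2:9][C:2](c2ccoc2)=[CH:7][CH2:3]1` carries its double bonds at C11-C8 and C7-C2. The methylene carbons C9 and C3 are separated by two ring atoms along either side of that ring, and their other ring neighbours, C11 and C7, each bear one hydrogen. The furan ring is attached through a carbon one atom removed from its oxygen. The bonds H9-C9 and C3-H3 break, and H9-H3 forms, giving the dihydrogen molecule `[H][H]`. In the arene `C[c:8]1[cH:11][cH:9][c:2](-c2ccoc2)[cH:7][cH:3]1`, C9 and C3 are ring carbons with one hydrogen each. C9-C11, C9-C2, C8-C3 and C3-C7, drawn single in the diene, gain double-bond character, while C11-C8 and C7-C2, drawn double there, lose double-bond character.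

A solvent model enters by single points alone, on the geometries optimised in the gas phase; every barrier is taken from the reactant at its lowest located minimum; barriers are told in electronic energy, at B3LYP-D3(BJ)/def2-SVP. This step's barrier stands at 47.4 kcal/mol in the gas phase and at 46.9 kcal/mol in a conductor-like polarizable continuum model of acetonitrile; the shift with the change of medium is -0.5 kcal/mol. Looking at all 117 counted steps of this class, the shift of the barrier has -0.3 kcal/mol as its median and -0.5 kcal/mol to -0.1 kcal/mol as the span of eight in ten; this step is one of the counted; it lies at the lower edge of that span. Where a further step of this class comes in, the class's rule gives that step's barrier in the conductor-like model of acetonitrile as the one in the gas phase less 0.3 kcal/mol, plus or minus 0.2 kcal/mol, the farthest that the span runs from its median; what the margin covers is the shift's spread among the counted steps, not a model's error; at 0.2 kcal/mol the margin is over half of the median's 0.3 kcal/mol: the rule says which way the barrier shifts rather than how far. This step's barrier by the rule is 47.4 kcal/mol less 0.3 kcal/mol, which is 47.1 kcal/mol; computed in the conductor-like model of acetonitrile, the barrier is 46.9 kcal/mol, so that 0.2 kcal/mol lies between the two, inside the margin; had nothing been taken off, 0.5 kcal/mol would lie between the two.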